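`C[C:5]1=[CH:2][CH:10]=[C:7](C(=O)C(F)(F)F)[CH2:6][S:4](=O)(=O)[CH2:3]1`

Good morning, everyone; take the ring just as you see it drawn. You have a sulfur, S4, carrying two oxygens, and it is bonded to two methylene carbons, C3 and C6. Now walk one atom outward on each side. Next to C3 stands C5, and C5 bears a methyl group. Next to C6 stands C7, and C7 bears a carbonyl group that in turn carries a trifluoromethyl group. So the two carbons on sulfur have different neighbours. Between C5 and C7 lie C2 and C10, with C2-C5 and C7-C10 drawn as double bonds. Count around and the ring as drawn has seven atoms. Here is the step, with its reacting atoms labelled: `C[C:5]1=[CH:2][CH:10]=[C:7](C(=O)C(F)(F)F)[CH2:6][S:4](=O)(=O)[CH2:3]1>>C[C:5](/[CH:2]=[CH:10]\[C:7](C(=O)C(F)(F)F)=[CH2:6])=[CH2:3].O=[S:4]=O`. The step drawn here, read from left to right, is a cheletropic loss of sulfur dioxide from a 2,7-dihydrothiepine 1,1-dioxide to a hexa-1,3,5-triene whose middle double bond is cis along the chain.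

Read the two sides against each other and write down what you find. C6-S4 breaks and C3-S4 breaks, and S4 leaves with both its oxygens as a small molecule of its own. The ring is gone, and you are left with an open chain that runs C3, C5, C2, C10, C7, C6. In that chain, C5-C3, C10-C2 and C6-C7 each rise to a double bond, while C2-C5 and C7-C10 each drop to a single bond. The methyl group stays on C5, and the carbonyl group stays on C7.

All of that you can read off the drawing; the energies and distances you cannot. Two conventions for what comes next: unless something else is named, an energy here is an electronic energy at B3LYP-D3(BJ)/def2-SVP in the gas phase, and a barrier is counted from the minimum at the reactant end of the path. In the same way, the bond orders are of Wiberg's kind, in the IAO basis.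

Now follow the path, and keep your eye on C6-S4 and C3-S4. 25% into the stretch of the path in which the bonds change, the electronic energy at B3LYP-D3(BJ)/def2-SVP in the gas phase stands at 15.4 kcal/mol above the minimum at the reactant end of the path; C6-S4 is 2.23 Å long (bond order 0.48), C3-S4 is 1.92 Å long (0.65).

Where does the transition state lie? The transition state comes at 51% of the stretch of the path in which the bonds change. How high is it? The calculation finds a 22.1 kcal/mol barrier in electronic energy above the minimum at the reactant end of the path at B3LYP-D3(BJ)/def2-SVP in the gas phase. Right beside it stands a 38.4 kcal/mol barrier in electronic energy above the minimum at the reactant end of the path at ωB97M-V/def2-TZVP//B3LYP-D3(BJ)/def2-SVP in the gas phase. How far have the two breaking bonds come at that point? The two breaking bonds have made 62% of their change in bond order at the transition state, on average: by that measure (under 40% early, over 60% late) it is late; where it lies on the way, in per cent of the stretch, is another measure. The path has a single stage.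

Stay with C6-S4 and C3-S4 on the far side of the transition state. 99% into the stretch of the path in which the bonds change, the electronic energy at B3LYP-D3(BJ)/def2-SVP in the gas phase stands at 16.4 kcal/mol above the minimum at the reactant end of the path; C6-S4 is 2.93 Å long (bond order 0.03), C3-S4 is 2.71 Å long (0.10). The point at 99% of that stretch is not the path's end: its energy stands 3.0 kcal/mol above the minimum at the product end of the path. For the whole step the calculation gives a reaction energy of 13.4 kcal/mol in electronic energy between the minima at the two ends of the path at B3LYP-D3(BJ)/def2-SVP in the gas phase. The def2-SVP basis is too small for the bonds of oxidised sulfur. This step's reaction energy is better taken from ωB97M-V/def2-TZVP, which on the same geometries gives +23.1 kcal/mol.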